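`c12c(ccc(c2C(=O)N[CH2:3][CH:2]2[CH2:5][CH2:1][C:4]([F:6])([CH2:8][CH2:9]2)[F:7])Cl)nc(C2=CCCC2)cc1`

The part that moves is the saturated ring C2-C9-C8-C4-C1-C5 of this amide: `c12c(ccc(c2C(=O)N[CH2:3][CH:2]2[CH2:5][CH2:1][C:4]([F:6])([CH2:8][CH2:9]2)[F:7])Cl)nc(C2=CCCC2)cc1`. The step is a cyclohexane ring leaving its chair. C2 carries the methylene C3, which leads through the amide nitrogen to the carbonyl and on to a chlorinated quinoline bearing a cyclopentenyl group. Straight across the ring, C4 carries F6 and F7, while C1, C5, C8 and C9 are bare methylenes between those two ring positions. Energies and structures were produced by the neural network potential OrbMol v2. The drawing leaves some things open. In the starting chair, which way does C3 point, and how do F6 and F7 sit on C4? What shape does the ring reach at the end of the step? How much pucker does the ring carry at each point? How far up is the saddle point, and where does the step end? C3 on C2 is equatorial, F7 on C4 is equatorial and F6 on C4 is axial in the starting chair. The path starts from this chair, which need not be the lower one. From the chair the ring goes over to a twist-boat. At the saddle point the total pucker of the ring comes to 0.58 Å; it is 0.56 Å in the chair and 0.77 Å in the twist-boat. Now for the energies along this path. The potential aims to copy ωB97M-V with def2-TZVPD. One note on the scale before the numbers. The zero is the first minimum, with gas-phase electronic energy. The path climbs to a saddle point 9.8 kcal/mol above the start. A single initial conformer underlies the barrier. The step ends 5.8 kcal/mol above its start. The twist-boat sits behind a return barrier of 4.0 kcal/mol. Other ways out of this chair, and the other chair, were not computed.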